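In `C[C:6]1=[C:7]([NH2:3])[CH2:4]OC1>>C[C:6]1([C-:7]=[NH2+:3])CO[CH2:4]1`, C4-C6 forms and C4-C7 breaks. By its class are meant the steps of two public data sets, computed anew, that share its pattern of bonds formed, broken and changed in order between the same elements.

What is the reactant? It is a five-membered ring with one oxygen atom and one carbon-carbon double bond, the one between C6 and C7. Follow the ring around: from C6 to C7, on to C4, then to the oxygen, then through an unlabelled methylene group and back to C6. What sits at the reacting atoms? C6 bears a methyl group, and C7 bears an amino group, whose nitrogen is N3. Neither C6 nor C7 carries a hydrogen. C4 is a methylene group, bonded to C7 and to the ring oxygen.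

So what has to happen? C4 keeps its two hydrogens and its bond to the oxygen, but it changes its carbon partner: C4-C7 breaks and C4-C6 forms. In the same step, C7-C6 drops to a single bond and C7-N3 rises to a double bond. At the saddle point, C4, C6 and C7 form a three-membered ring, and C7-N3 lies outside it.

And what is new in the product? You now have a four-membered ring made up of C6, C4, the oxygen and the unlabelled methylene group. C7 has left the ring and stands on C6, which also keeps its methyl group. C7 is bonded to C6 and N3 alone and bears a formal negative charge, while N3 bears a formal positive charge and two hydrogens.

Counted from the minimum at the reactant end of the path: electronic energies, gas phase, geometries from B3LYP-D3(BJ)/def2-SVP throughout. The barrier of this step: 83.3 kcal/mol at B3LYP/def2-SVP; 83.2 kcal/mol at B3LYP-D3(BJ)/def2-SVP; the move, -0.1 kcal/mol. In its class, 116 steps computed alike, the same change comes to -0.1 kcal/mol in the median and to between -0.6 kcal/mol and +0.3 kcal/mol in eight of ten: this step lies inside that span. Between B3LYP/def2-SVP and B3LYP-D3(BJ)/def2-SVP the class's median move is small, -0.1 kcal/mol: on a next step of this class computed alike it is the allowance that counts: 0.5 kcal/mol around the barrier at B3LYP/def2-SVP with the median added, as in eight of ten or more of these steps. On this step itself 83.3 kcal/mol with the median added gives 83.2 kcal/mol, 0.0 kcal/mol from the 83.2 kcal/mol at B3LYP-D3(BJ)/def2-SVP: within that allowance; with nothing added the two barriers lie 0.1 kcal/mol apart; this step is one of the 116 steps counted.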